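The forecaster could see structures and nothing of the calculation: the drawn atoms of one step, the list of bonds that change, the level and the medium, and no number of any kind. It could not see an energy, a length or a bond order, and it could not see the shape of the path.

The step as drawn is `CN1[CH2:4][CH:6]=[C:8](c2cccc(C#N)c2)[CH2:9]1>>Cn1[cH:4][cH:6][c:8](-c2cccc(C#N)c2)[cH:9]1.[H][H]`. As drawn, from left to right, this step is a loss of dihydrogen from a five-membered ring (a 1,4-elimination across the ring). The reactant has a five-membered ring made of the nitrogen, C4, C6, C8 and C9. The nitrogen carries a methyl group and is bonded to both C4 and C9. C4 and C9 are the two saturated ring carbons; each bears two hydrogens, and H4 on C4 and H9 on C9 are the ones that leave. C6 and C8 are joined by the one double bond of the ring, and C8 also bears a benzene ring with a cyano group in the meta position. Two bonds break, H4-C4 and C9-H9, and one forms, H4-H9. Within the ring C4-C6 rises to a double bond, C8-C9 rises to a double bond and C6-C8 drops to a single bond. The ring of the product has two double bonds, and the hydrogen molecule leaves as the second product.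

From this the forecaster pictured both hydrogens passing through a geometry in which each would be partly bonded to its carbon and to the other hydrogen. It reasoned that this arrangement would be costly in energy. It thought that the gain from forming the product ring would be felt only in part at the transition state, and it reasoned that this would lower the barrier moderately. The forecaster judged that the cyanophenyl group would be too remote from the breaking bonds to shift the barrier much. It assumed that the methyl group on nitrogen would be a spectator. The forecaster inferred one figure for the barrier from these points.

The forecaster reasoned that the two ring halves would differ only through the aryl group on C8. It expected H4-C4 and C9-H9 to be stretched to similar lengths, and it guessed one length for both. It assumed that the overall energy change would be modest, and it concluded that breaking and forming would advance evenly. The transition state should then lie central between reactant and products.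

For the energies, barriers are counted from the reactant at its lowest located minimum; unless something else is named they are given in electronic energy, in the gas phase, at ωB97M-V/def2-TZVP//B3LYP-D3(BJ)/def2-SVP. For the step as a whole the calculation places a reaction energy of 5.6 kcal/mol in electronic energy between the separate, relaxed molecules of the two sides at ωB97M-V/def2-TZVP//B3LYP-D3(BJ)/def2-SVP in the gas phase. The climb to the transition state is a barrier in electronic energy above the reactant at its lowest located minimum at ωB97M-V/def2-TZVP//B3LYP-D3(BJ)/def2-SVP in the gas phase that comes to 47.8 kcal/mol. The blind forecast of 42.0 kcal/mol for the barrier in electronic energy above the reactant at its lowest located minimum at ωB97M-V/def2-TZVP//B3LYP-D3(BJ)/def2-SVP in the gas phase lies 5.8 kcal/mol under the calculated value.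

The optimised transition state has a single imaginary frequency of 1646i cm-1. H4-H9 makes up 59% of the stretching of the three forming and breaking bonds in the imaginary mode. H4-C4 makes up 21% of the stretching of the three forming and breaking bonds in the imaginary mode, and C9-H9 makes up 21% of the stretching of the three forming and breaking bonds in the imaginary mode. The path has a single stage, and along the path H4-C4 and C9-H9 change together.

One breaking bond links H4 to C4, and the calculation has H4-C4 at 1.12 Å at the reactant end of the path and H4-C4 at 1.51 Å at the transition state. The forecast of 1.45 Å for H4-C4 is 0.06 Å shorter than the calculated value and counts as a hit. The other links H9 to C9, with C9-H9 at 1.12 Å at the reactant end of the path and C9-H9 at 1.49 Å at the transition state. The forecast of 1.45 Å for C9-H9 is 0.04 Å shorter than the calculated value and counts as a hit. Between the two departing hydrogens the path shows H4-H9 at 1.12 Å and H4-H9 at 0.76 Å at the product end of the path.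

The bond orders are of Wiberg's kind, in the IAO basis and the charges are IAO charges, at B3LYP-D3(BJ)/def2-SVP. Inside the ring the transition state has a C4-C6 bond order of 1.22 at the transition state, a C8-C9 bond order of 1.17 and a C6-C8 bond order of 1.58. One departing hydrogen carries a charge of 0.10 e on H4 at the reactant end of the path and a charge of -0.02 e on H4 at the transition state. Its partner shows a charge of 0.10 e on H9 at the reactant end of the path and a charge of -0.01 e on H9 at the transition state.

For the bonds that break and form, the transition state has an H4-C4 bond order of 0.47, a C9-H9 bond order of 0.49 and an H4-H9 bond order of 0.39. In terms of progress, H4-C4 has covered 49% of the way to its product bond order, and C9-H9 has covered 47% of the way to its product bond order. H4-H9 has covered 39% of the way to its product bond order. On average the three forming and breaking bonds stand at 45% of their change in bond order. The blind forecast that the transition state would be central holds: the transition state is central.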